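Which bonds have to be made and broken in `O=c1o[cH:3][cH:6][c:1](-c2ccccc2)[cH:2]1.CO[C:4]#[CH:9]>>CO[C:4]1=[CH:9][C@@H:3]2OC(=O)[C@H:2]1[C:1](c1ccccc1)=[CH:6]2`?

The step drawn here, read from left to right, is a Diels-Alder reaction of a 2-pyrone with an alkyne.

Two bonds form, C2-C4 and C3-C9, and both of them join the two molecules. No bond breaks outright in this step; four bonds change their order instead.

What does the pyrone bring? `O=c1[cH:2][c:1](-c2ccccc2)[cH:6][cH:3]o1` is a six-membered ring of five carbon atoms and one oxygen atom. Going round from the ring oxygen, the ring runs through C3, C6, C1 and C2 to the carbonyl carbon, which closes back onto the ring oxygen. C3, C6 and C2 each carry one hydrogen. C1 carries the phenyl group.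

What does the alkyne bring? `[CH:9]#[C:4]OC` has a methoxy group on C4 and a hydrogen on C9.

Which ends meet? C4, the carbon with the methoxy group, bonds to C2, the ring carbon beside the carbonyl carbon. C9, the carbon with the hydrogen, bonds to C3, the ring carbon beside the ring oxygen.

What happens to the remaining bonds? Written with alternating bonds, the pyrone ring has double bonds at C2-C1 and C6-C3 and a single bond at C1-C6. C2-C1 drops to a single bond, and so does C6-C3. C1-C6 rises to a double bond. C4-C9, a triple bond in the alkyne, becomes a double bond.

What is new in `CO[C:4]1=[CH:9][C@H:3]2[CH:6]=[C:1](c3ccccc3)[C@@H:2]1C(=O)O2`? A new six-membered ring of carbon atoms runs through C2, C4, C9, C3, C6 and C1. The ring oxygen and the carbonyl carbon now form a bridge of two atoms between C3 and C2, and each of these two bridgehead carbons bears one hydrogen and is drawn as a stereocentre.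

In this class two molecules meet at the saddle point; level, geometries and harmonic frequencies: B3LYP-D3(BJ)/def2-SVP, gas phase; both barriers count from the separated molecules.

The energy that vibrations keep at absolute zero, the zero-point energy, differs between starting point and saddle point: that difference is added.

17.4 kcal/mol in electronic energy, 18.1 kcal/mol with zero-point energy: a correction of +0.7 kcal/mol.

In the 157 reactions counted for this class the median correction is +0.7 kcal/mol, four in five from +0.5 kcal/mol to +1.0 kcal/mol.

What to try on a further reaction of the class: add 0.7 kcal/mol, allow a margin of 0.3 kcal/mol; at least four cases in five stayed inside that.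

Here: 18.1 kcal/mol by the sum, 18.1 kcal/mol by the calculation: 0.0 kcal/mol apart, inside the margin.

How often such an estimate holds was counted on some computed cases of the class; for further cases it may hold less often.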